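`C/[C:2]([CH3:1])=[C:3](\c1ncco1)[CH:7]=[O:8]`

The aldehyde carbon C7 and an oxazole ring both sit on the alkene carbon C3. Across the double bond, C2 carries two methyl groups, and one of them, C1, holds the hydrogen H1 that moves. The carbonyl oxygen O8 on C7 is the atom that receives H1. The reaction as drawn is `C/[C:2]([CH3:1])=[C:3](\c1ncco1)[CH:7]=[O:8]>>C[C:2](=[CH2:1])/[C:3](c1ncco1)=[CH:7]\[OH:8]`. The H1-O8 bond forms and the H1-C1 bond breaks. C1-C2 rises to a double bond and C2-C3 drops to a single bond. C3-C7 rises to a double bond, and C7-O8 drops to a single bond. The oxazole ring stands on C3 on both sides of the drawing. In the drawn product C1 is a methylene carbon and O8 is an enol oxygen. The step drawn here, read from left to right, is a [1,5] sigmatropic shift of hydrogen from a methyl group, cis to the carbonyl group, to the oxygen of an enone or enal, giving a dienol.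

The forecaster expected H1 to bridge C1 and O8 in one concerted event, through a single transition state. The forecaster reasoned that a methyl carbon-hydrogen bond would have to stretch before O8 began to gain from bonding. It expected the dienol to lie above the aldehyde, because enol tautomers should lie above their carbonyl partners. The forecaster inferred a late transition state on the product side, with H1-C1 changing before H1-O8. The forecaster judged the barrier from what a shift from an unactivated methyl group would cost, a mistaken premise, since the C1 methyl is allylic and so activated.

Following the path from the reactant end, three atoms deserve attention: H1, C1 and O8. Unless something else is named, an energy here is an electronic energy at B3LYP-D3(BJ)/def2-SVP in the gas phase, and a barrier is counted from the minimum at the reactant end of the path. By bond order is meant the Wiberg bond order in the IAO basis, by charge the IAO charge. Where does the transition state lie? The transition state lies at 46% of the stretch of the path in which the bonds change. How high is that saddle point? The calculation gives a barrier in electronic energy above the minimum at the reactant end of the path at ωB97M-V/def2-TZVP//B3LYP-D3(BJ)/def2-SVP in the gas phase that comes to 26.4 kcal/mol. The path itself has a barrier in electronic energy above the minimum at the reactant end of the path at B3LYP-D3(BJ)/def2-SVP in the gas phase that comes to 23.8 kcal/mol. The blind forecast of 33.0 kcal/mol for the barrier in electronic energy above the minimum at the reactant end of the path at B3LYP-D3(BJ)/def2-SVP in the gas phase came out 9.2 kcal/mol too high.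

Do H1-C1 and H1-O8 change together or one after the other? H1-C1 and H1-O8 are about equally far along at the transition state. In the calculation, H1-C1 reaches half of its change at 44% of the stretch of the path in which the bonds change, and H1-O8 reaches half of its change at 46% of that stretch. Concerning the sequence, the blind forecast that H1-C1 would change before H1-O8 along the path stays open: the calculation does not settle it. For the position of the saddle point, the blind forecast that the transition state would be late does not hold: the two forming and breaking bonds have made 52% of their change in bond order at the transition state, on average: by that measure (under 40% early, over 60% late) it is central; where it lies on the way, in per cent of the stretch, is another measure. The blind forecast that the path would run in one stage holds: the path runs in one stage.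

For H1 between C1 and O8, at 49% of the stretch of the path in which the bonds change the electronic energy at B3LYP-D3(BJ)/def2-SVP in the gas phase is 23.4 kcal/mol above the minimum at the reactant end of the path, with H1-O8 at 1.21 Å (bond order 0.46), H1-C1 at 1.42 Å (0.38). Looking again at H1-O8 and H1-C1, at 100% of that stretch the energy is 10.6 kcal/mol, with H1-O8 at 0.98 Å (bond order 0.76), H1-C1 at 1.90 Å (0.07). At 100% of that stretch the path is not yet at its end: the energy there lies 3.7 kcal/mol above the minimum at the product end of the path. The step has a reaction energy in electronic energy between the minima at the two ends of the path at B3LYP-D3(BJ)/def2-SVP in the gas phase that comes to 6.9 kcal/mol.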